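Which bonds have to be made and broken between the labelled atoms of `C=CC[N+:2](=[CH2:6])[O-:5].C[C:4]#[C:1]Br>>C=CC[N:2]1[CH2:6][C:4](C)=[C:1](Br)[O:5]1`? As drawn, from left to right, this step is a 1,3-dipolar cycloaddition of a nitrone to an alkyne. Start with what you make: two bonds form, C6-C4 and O5-C1. And what do you break? Read across the arrow and you find no pair of labelled atoms that is bonded on the left and apart on the right, so nothing is cut outright. C6-N2 drops to a single bond. C4-C1 is a triple bond on the left and a double bond on the right.

Now the partners. What is `C=CC[N+:2](=[CH2:6])[O-:5]`? It is the nitrone. N2 carries the formal positive charge and bears three groups: the oxygen O5 with the formal negative charge, the methylene end C6 through the double bond, and an allyl group. Which atoms of this molecule take up the new bonds? The two ends, C6 and O5, with N2 between them. The double bond of the allyl group stands unchanged on both sides of the arrow. And `C[C:4]#[C:1]Br`? It is the alkyne, and its two ends differ: C1 bears the bromine, C4 bears a methyl group. The reaction as drawn pairs the methyl-bearing C4 with the methylene end C6, and the bromine-bearing C1 with the oxygen O5. What do you have on the right? `C=CC[N:2]1[CH2:6][C:4](C)=[C:1](Br)[O:5]1`, with a new five-membered ring of N2, C6, C4, C1 and O5, and with the formal charges gone.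

Counted from the separated molecules: electronic energies, gas phase, geometries from B3LYP-D3(BJ)/def2-SVP throughout. +3.8 kcal/mol: by so much this step's barrier moves from B3LYP-D3(BJ)/def2-SVP, 9.5 kcal/mol, to B3LYP-D3(BJ)/def2-TZVP, 13.3 kcal/mol. The 194 steps of its class computed alike show +4.6 kcal/mol in the median for that change, eight of ten between +3.8 kcal/mol and +5.4 kcal/mol: this step lies at the lower edge of that span. A next step of this class computed alike: its barrier at B3LYP-D3(BJ)/def2-SVP plus the class's median, give or take 0.8 kcal/mol, is what to expect at B3LYP-D3(BJ)/def2-TZVP: it held in eight of ten or more of these steps. On this step itself 9.5 kcal/mol with the median added gives 14.1 kcal/mol, 0.8 kcal/mol from the 13.3 kcal/mol at B3LYP-D3(BJ)/def2-TZVP: within that allowance.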